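`CC(=O)OC[S@:9]([CH2:2][CH:8]=[CH2:3])=[O:5]`

Question: what is the barrier of this rearrangement of an allylic sulfoxide, and what does the figure change with?

Sulfur S9 carries the oxygen O5, an acetoxymethyl group and an allyl chain attached at C2, in which C8 links C2 to the terminal alkene carbon C3. The step as drawn is `CC(=O)OC[S@:9]([CH2:2][CH:8]=[CH2:3])=[O:5]>>CC(=O)OC[S:9][O:5][CH2:3][CH:8]=[CH2:2]`. The step drawn here, read from left to right, is a [2,3]-sigmatropic rearrangement of an allylic sulfoxide or selenoxide (the Mislow-Evans type). C3-O5 forms and C2-S9 breaks in the same step. C8-C2 rises to a double bond, C3-C8 drops to a single bond and S9-O5 drops to a single bond. At the transition state the reacting atoms S9, C2, C8, C3 and O5 form a ring of five atoms.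

The forecaster reasoned that the barrier would come from the cyclic array and from the partial loss of the strong sulfur-oxygen bond. It assumed that shifts of this kind would be facile. Mistaking sulfur for the donor to the new carbon-oxygen bond, a role that belongs to the sulfoxide oxygen, it argued that the ester group would make sulfur a somewhat poorer donor, and it thought that this would keep the barrier from falling further. For the product side, the forecaster reasoned that the sulfoxide bond would be strong and polarized. It thought the product would trade that bond for a weaker sulfur-oxygen single bond plus a new carbon-oxygen single bond. It expected the sulfoxide side to be the more stable one and the step to be uphill. It expected the acetoxymethyl group to leave that order unchanged.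

Energies are given in electronic energy at ωB97M-V/def2-TZVP//B3LYP-D3(BJ)/def2-SVP in the gas phase, unless something else is named, and a barrier is counted from the reactant at its lowest located minimum. The calculation arrives at a 26.1 kcal/mol barrier in electronic energy above the reactant at its lowest located minimum at ωB97M-V/def2-TZVP//B3LYP-D3(BJ)/def2-SVP in the gas phase. The blind forecast of 22.0 kcal/mol for the barrier in electronic energy above the reactant at its lowest located minimum at ωB97M-V/def2-TZVP//B3LYP-D3(BJ)/def2-SVP in the gas phase was 4.1 kcal/mol too low.

The next question is where the count starts. The same saddle point also carries a 25.0 kcal/mol barrier in electronic energy above the minimum at the reactant end of the path at ωB97M-V/def2-TZVP//B3LYP-D3(BJ)/def2-SVP in the gas phase.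

Then comes the level of theory. With the saddle point and the minima on both sides kept as optimised at B3LYP-D3(BJ)/def2-SVP, the barrier in electronic energy above the reactant at its lowest located minimum in the gas phase comes to 13.5 kcal/mol at B3LYP-D3(BJ)/def2-SVP, 15.4 kcal/mol at B3LYP-D3(BJ)/6-31G(d), 20.5 kcal/mol at M06-2X/6-31G(d), 25.3 kcal/mol at M06-2X/def2-TZVP and 26.1 kcal/mol at ωB97M-V/def2-TZVP. Set against the level of the geometries, in electronic energy in the gas phase, the change from B3LYP-D3(BJ)/def2-SVP to B3LYP-D3(BJ)/6-31G(d)//B3LYP-D3(BJ)/def2-SVP raises the barrier, counted from the reactant at its lowest located minimum, by 1.9 kcal/mol. In the same comparison, in electronic energy in the gas phase, the change from B3LYP-D3(BJ)/def2-SVP to M06-2X/6-31G(d)//B3LYP-D3(BJ)/def2-SVP raises the barrier, counted from the reactant at its lowest located minimum, by 7.0 kcal/mol. Finally, in electronic energy in the gas phase, the change from B3LYP-D3(BJ)/def2-SVP to M06-2X/def2-TZVP//B3LYP-D3(BJ)/def2-SVP raises the barrier, counted from the reactant at its lowest located minimum, by 11.8 kcal/mol.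

The step leads to the product. The path ends with a reaction energy of -2.8 kcal/mol in electronic energy between the minima at the two ends of the path at ωB97M-V/def2-TZVP//B3LYP-D3(BJ)/def2-SVP in the gas phase. The calculation also yields a reaction energy of -12.6 kcal/mol in electronic energy between the minima at the two ends of the path at B3LYP-D3(BJ)/def2-SVP in the gas phase. It further reports a reaction energy of -1.8 kcal/mol in electronic energy between the separate, relaxed molecules of the two sides at ωB97M-V/def2-TZVP//B3LYP-D3(BJ)/def2-SVP in the gas phase. The blind forecast of 5.0 kcal/mol for the reaction energy in electronic energy between the separate, relaxed molecules of the two sides at ωB97M-V/def2-TZVP//B3LYP-D3(BJ)/def2-SVP in the gas phase was 6.8 kcal/mol too high. By experiment, the equilibrium between an allylic sulfoxide and its sulfenate usually lies on the side of the sulfoxide.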